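To be made in `C/[N:7]=[N+:2](\C)[N-:6]C.C[C:4]#[CH:3]>>C[N:7]1[N:2](C)[N:6](C)[C:4](C)=[CH:3]1` are the bonds N7-C3 and N6-C4; none is drawn as broken outright, and what gives way is one bond of the N7-N2 double bond and one of the C3-C4 triple bond.

The step drawn here, read from left to right, is a 1,3-dipolar cycloaddition of an azimine to an alkyne.

What is the first molecule? `C/[N:7]=[N+:2](\C)[N-:6]C` is an open chain of three nitrogens, N7, N2 and N6. N7 is joined to N2 by a double bond, and N2 to N6 by a single bond. The positive formal charge stands on N2, the middle atom of the chain, and the negative formal charge on N6. Each of the three nitrogens carries one methyl group.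

What is its partner? `[CH:3]#[C:4]C` is propyne. C3 and C4 are joined by the triple bond; C3 is the terminal carbon and bears a hydrogen, and C4 bears a methyl group.

Which end of the chain meets which carbon? N7, the doubly bonded end, bonds to C3, the carbon with the hydrogen. N6, the end with the negative formal charge, bonds to C4, the carbon with the methyl group. N2 receives no new bond and stays between N7 and N6.

What does the product hold that the reactants lack? `C[C:4]1=[CH:3][N:7](C)[N:2](C)[N:6]1C` is a five-membered ring of three nitrogens and two carbons, closed by N7-C3 and N6-C4. N7-N2 drops to a single bond, and C3-C4 is now a double bond, with the hydrogen still on C3 and the methyl group still on C4. Each ring nitrogen keeps its methyl group, and neither formal charge remains.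

Gas phase, electronic energies, barriers from the separated molecules; the geometries come from B3LYP-D3(BJ)/def2-SVP. 23.7 kcal/mol at B3LYP/def2-SVP, 16.1 kcal/mol at B3LYP-D3(BJ)/def2-SVP: this step's barrier moves by -7.6 kcal/mol between the two. Its class, 255 steps computed alike, has a median of -8.8 kcal/mol for that change, with eight of ten from -10.2 kcal/mol to -7.4 kcal/mol: this step lies inside that span. In eight of ten or more of these steps the class's median, added to the barrier at B3LYP/def2-SVP, gave the barrier at B3LYP-D3(BJ)/def2-SVP to within 1.4 kcal/mol: on a next step of the class computed alike allow for that much. For this step the sum is 14.9 kcal/mol and the barrier at B3LYP-D3(BJ)/def2-SVP 16.1 kcal/mol: 1.2 kcal/mol apart, within the allowance.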